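`C[Si](C)(C)[C:5]1=[C:1](C)[N:8](C)[C:6](=[O:7])[C:9]1=O>>C[Si](C)(C)[C:5](/[C:1](C)=[N:8]/C)=[C:9]=O.[C-:6]#[O+:7]`

`CC(=O)[C:5]1=[C:1](C)[N:8](C)[C:6](=[O:7])[C:9]1=[O:4]>>CC(=O)[C:5](/[C:1](C)=[N:8]/C)=[C:9]=[O:4].[C-:6]#[O+:7]`

One class holds both reactions shown: taken from left to right as drawn, either one is a loss of carbon monoxide from a pyrrole-2,3-dione to an imidoylketene.

The single change between the two drawings is the group on C5: a trimethylsilyl group in the trimethylsilyl member, an acetyl group in the acetyl member. On the left-hand side of each reaction stands one molecule, a five-membered ring. Its ring atoms are C1, C5, C9, C6 and N8, with carbonyl groups on C6 and C9 and a double bond between C5 and C1. On the right-hand side stand two molecules: the open-chain imidoylketene and carbon monoxide, which is made up of C6 and O7. In both members two bonds break, N8-C6 and C6-C9. N8-C1 rises to a double bond, which gives the imine of the chain. C9-C5 rises to a double bond, which gives the ketene. C5-C1 drops to a single bond. C6-O7 rises to the triple bond of carbon monoxide. The changed group is bonded to C5 on both sides, and C5 is itself an atom whose bonds change. On the left it is a ring atom between C1 and C9; on the right it is the chain carbon between the imine carbon C1 and the ketene carbon C9.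

Right-hand side less left-hand side, taken between the separate, relaxed molecules of the two sides: that is either member's reaction energy; neither kind of energy has structures of its own: structures and harmonic frequencies are those of B3LYP-D3(BJ)/def2-SVP; the level B3LYP-D3(BJ)/def2-SVP and the gas phase are common to the four reaction energies; reaction energies are ranked with their signs, the more negative being the lower, and not ranked at 1.0 kcal/mol or less apart; the zero-point-corrected energy of a molecule is its electronic energy together with what its harmonic vibrations hold at absolute zero.

The trimethylsilyl member has a reaction energy of 35.3 kcal/mol in electronic energy, the acetyl member one of 45.1 kcal/mol: the trimethylsilyl member is lower in reaction energy by 9.8 kcal/mol.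

In the zero-point-corrected energy, 30.7 kcal/mol is computed as the reaction energy of the trimethylsilyl member, 40.2 kcal/mol as that of the acetyl member; the two differ by 9.5 kcal/mol, with the trimethylsilyl member the lower.

Subtracting the trimethylsilyl member's reaction energy from the acetyl member's gives the energy of a formal exchange: the acetyl member's reaction forwards, the trimethylsilyl member's backwards.

From electronic energy to the zero-point-corrected energy, -4.6 kcal/mol is the shift of the trimethylsilyl member's reaction energy and -4.9 kcal/mol that of the acetyl member's; with its sign, the difference is +9.8 kcal/mol before and +9.5 kcal/mol after the change, 0.3 kcal/mol apart.

In this class, where 202 pairs of 139 reactions are counted, signs aside, the median is 4.8 kcal/mol for a reaction energy's shift and 0.1 kcal/mol for a difference's change, and 0.2 kcal/mol bounds the change in eight pairs out of ten; of 150 pairs with a lower member in electronic energy, that member is still the lower in the zero-point-corrected energy in 149, the other one in none, and the call is too close in 1; this pair was itself counted.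

In the case of one more pair from this class, estimate the difference in the zero-point-corrected energy by the one in electronic energy; eight times out of ten the two lie within 0.2 kcal/mol; the lower member stays the lower in 149 of 150 pairs that can be ranked; the 0.1 kcal/mol of a difference compares with 4.8 kcal/mol for a reaction energy on its own: at least double; whether the harmonic treatment is right in itself, these counts do not say.

Held against that rule, this pair's difference changes by 0.3 kcal/mol, outside the rule's 0.2 kcal/mol; and the trimethylsilyl member keeps the lower reaction energy from electronic energy to the zero-point-corrected energy.

How often such an estimate holds was counted on some computed cases of the class; for further cases it may hold less often.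

On the same geometries the more reliable ωB97M-V/def2-TZVP gives electronic reaction energies of +25.3 kcal/mol for the trimethylsilyl member and +34.0 kcal/mol for the acetyl member.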